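As drawn, the azide `C=C[N:9]=[N+:1]=[N-:7]` carries a vinyl group on N9, the nitrogen at one end of its three-nitrogen chain; N1 in the middle bears a formal positive charge and N7 at the other end a formal negative charge. The alkyne `[CH:5]#[C:6]CC(F)(F)F` has its triple bond between C5, which carries a hydrogen, and C6, which carries a methylene group, and that methylene group is bonded to a trifluoromethyl group. The reaction as drawn is `C=C[N:9]=[N+:1]=[N-:7].FC(F)(F)C[C:6]#[CH:5]>>C=C[n:9]1[n:1][n:7][cH:5][c:6]1CC(F)(F)F`. As drawn, from left to right, this step is a 1,3-dipolar cycloaddition of an azide to an alkyne. Two bonds form. N9-C6 joins the nitrogen with the vinyl group to the carbon with the methylene group, and N7-C5 joins the negatively charged end of the azide to the carbon with the hydrogen. The atoms N9, N1, N7, C5 and C6 make up the five-membered ring of the triazole `C=C[n:9]1[n:1][n:7][cH:5][c:6]1CC(F)(F)F`, which carries no formal charges. The vinyl group on N9 and the methylene group on C6 stand on adjacent ring atoms, with C5 and its hydrogen between C6 and N7. All barriers rest on electronic energies from B3LYP-D3(BJ)/def2-SVP; the zero of every barrier is the separated molecules; every structure stays as optimised in the gas phase; a solvent model changes the energy alone. The barrier of this step is 13.9 kcal/mol in the gas phase, 14.8 kcal/mol in a conductor-like polarizable continuum model of toluene: the change of medium shifts the barrier by +0.9 kcal/mol. With 486 steps of this class counted, the shift of the barrier has +1.1 kcal/mol as its median and +0.6 kcal/mol to +1.7 kcal/mol as the span of eight in ten; this step belongs to those counted and lies within that span. If a further step of this class is in question, add 1.1 kcal/mol to its barrier in the gas phase to estimate the one in the conductor-like model of toluene, plus or minus 0.6 kcal/mol (so far does the span reach from its median); no error of a continuum model is in that margin, only the spread of the shift; with 0.6 kcal/mol of margin on 1.1 kcal/mol, eight cases of ten share the sign of the shift, while its size runs from +0.6 kcal/mol to +1.7 kcal/mol. With this step's own numbers the rule reads 13.9 kcal/mol plus 1.1 kcal/mol, or 15.0 kcal/mol; in the conductor-like model of toluene the calculation finds 14.8 kcal/mol; the two lie 0.2 kcal/mol apart, inside the margin; with nothing added the gap would be 0.9 kcal/mol.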